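`[Rh+2:2]<-1<-2<-3<-4([O:5]C(=[O:3])C(C)(C)C)(<-[n:6]5c6ccccc6c(=O)[nH]c5-c5[cH:1]cc(C)o5)<-[cH]5[cH]1[cH]4[cH-]3[cH]52`

The fused benzene and pyrimidinone frame stays whole on both sides of this step, with N6 attached to Rh2 throughout, and the furan ring keeps its methyl group while the tert-butyl group stays on its carboxyl carbon. The step reads `[Rh+2:2]<-1<-2<-3<-4([O:5]C(=[O:3])C(C)(C)C)(<-[n:6]5c6ccccc6c(=O)[nH]c5-c5[cH:1]cc(C)o5)<-[cH]5[cH]1[cH]4[cH-]3[cH]52>>[Rh+2:2]<-1<-2<-3<-45(<-[O:5]=C([OH:3])C(C)(C)C)(<-[cH-]6[cH]1[cH]2[cH]4[cH]63)<-[n:6]1c(-c2oc(c[c:1]52)C)[nH]c(c2ccccc21)=O`. In the starting complex Rh2 carries cyclopentadienyl and pivalate. N6 of the pyrimidinone ring completes the set of groups around the metal. The furan ring hangs on the carbon next to N6 through its own oxygen-bearing carbon, and C1 is the furan carbon beside that junction, carrying H1. The pivalate sits on the metal through O5, and O3 is its outer oxygen. In the drawing Rh2-C1 and H1-O3 form while C1-H1 breaks. What happens here is a carbon-hydrogen cleavage at rhodium in which a bound carboxylate takes the hydrogen. In the final form O5 holds the metal as the carbonyl oxygen of pivalic acid, and a new ring runs through Rh2, N6, C1 and the carbons that join the furan to the pyrimidinone. Both geometries and energies are those of the neural network potential OrbMol v2. What charge does the whole system carry? The system bears one positive charge overall, and the counterion was left out. The drawing leaves the geometry open. Where does C1 stand before the step begins? At the start C1 is within reach of Rh2, a contact that is not drawn. Rh2-C1 is 2.52 Å in the starting form, 2.22 Å at the top of the barrier and 2.02 Å in the final form. How far has the hydrogen travelled at the top of the barrier? In the starting form C1-H1 is 1.08 Å, at the top of the barrier 1.28 Å. H1-O3 is 1.36 Å at the top of the barrier and 0.98 Å in the final form. Does it cross between C1 and O3 along a straight path? The angle C1-H1-O3 measures 166° at the top of the barrier. Does the oxygen stay on the metal as the carboxylate turns into the acid? Rh2-O5 is 2.02 Å in the starting form, 2.05 Å at the top of the barrier and 2.13 Å in the final form. What becomes of the chelate that N6 and C1 form around the metal? At the top of the barrier the angle N6-Rh2-C1 is 79°, in the final form 79°. Rh2-N6 is 2.12 Å at the top of the barrier, against 2.11 Å in the starting form and 2.13 Å in the final form. At the top of the barrier the angle O5-Rh2-C1 comes to 99°. The energies of the three points come next, and they rest on a further correction. OrbMol v2 approximates ωB97M-V/def2-TZVPD, and a small network taught at that level on similar steps corrected the electronic energies. Zero-point energy is left out of the electronic energies, while a hydrogen moves in this step. Gas-phase electronic energy is meant, measured from the starting form. The path from start to end crosses a saddle point 6.3 kcal/mol above the start. The path was traced from a single starting conformer. Opening the carboxylate chelate comes before this step and is not in the barrier. The step ends 14.7 kcal/mol below its start.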